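Question: for the rearrangement `COC[C@:6](C)([CH2:3][CH:4]=[CH2:5])[CH:9]=[CH2:7]>>COC/[C:6](C)=[CH:9]/[CH2:7][CH2:5][CH:4]=[CH2:3]`, how high is the barrier, how long are the two partial bonds at the saddle point, and where along the path does that saddle point lie?

The forecaster thought at once of a Cope rearrangement, a thermal shift within a hexadiene. The drawn structures say what has to happen. In `COC[C@:6](C)([CH2:3][CH:4]=[CH2:5])[CH:9]=[CH2:7]` the carbon C6 carries four carbon groups: a methyl group, a methoxymethyl group, the allyl arm that starts at C3 and the vinyl arm that starts at C9. C3-C6 breaks. C5-C7 forms between the two terminal alkene carbons. C4-C3 rises to a double bond and C6-C9 rises to a double bond. C5-C4 drops to a single bond and C9-C7 drops to a single bond. The result is `COC/[C:6](C)=[CH:9]/[CH2:7][CH2:5][CH:4]=[CH2:3]`, where C6 is an alkene carbon with three carbon substituents on its double bond.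

The forecaster reasoned that the fully substituted C6 would raise the energy of the reactant, and that parting C3 from C6 would release this. It reasoned further that the product would profit from its trisubstituted alkene, so that the step should run downhill. Both effects were expected to bring the barrier below that of an unsubstituted hexadiene. The forecaster argued that substitution at C6 would stabilise allyl-like character at that end. The breaking bond should then be stretched beyond a symmetric value, and the forming bond should stay the longer of the two. The forecaster concluded that a downhill step with an unfinished new bond should have an early transition state.

Now the calculation. The reacting atoms form a ring of six atoms at the transition state, in a chair shape, and the path has a single stage. For the new bond, the optimised saddle point has C5-C7 at 2.13 Å at the transition state, against C5-C7 at 1.55 Å at the product end of the path. The blind forecast of 2.25 Å for C5-C7 at the transition state is 0.12 Å longer than the calculated value and counts as a hit. The old bond starts with C3-C6 at 1.56 Å at the reactant end of the path and is found with C3-C6 at 2.12 Å at the transition state. On this distance, the forecast of 2.05 Å for C3-C6 is 0.07 Å shorter than the calculated value and counts as a hit.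

The energies need a convention: what follows is electronic energy at ωB97M-V/def2-TZVP on geometries from B3LYP-D3(BJ)/def2-SVP in the gas phase wherever nothing else is named, with each barrier counted from the minimum at the reactant end of the path. The two minima are separated by a reaction energy of -1.1 kcal/mol in electronic energy between the minima at the two ends of the path at ωB97M-V/def2-TZVP//B3LYP-D3(BJ)/def2-SVP in the gas phase. The climb to the chair comes out as a barrier of 37.6 kcal/mol in electronic energy above the minimum at the reactant end of the path at ωB97M-V/def2-TZVP//B3LYP-D3(BJ)/def2-SVP in the gas phase. The blind forecast of 30.0 kcal/mol for the barrier in electronic energy above the minimum at the reactant end of the path at ωB97M-V/def2-TZVP//B3LYP-D3(BJ)/def2-SVP in the gas phase lies 7.6 kcal/mol under the calculated value.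

What remains is the place of the saddle point between the two ends, and that is read from bond orders; charges are IAO charges and bond orders are Wiberg bond orders in the IAO basis, at B3LYP-D3(BJ)/def2-SVP. The two partial bonds show a bond order of 0.44 for C5-C7 at the transition state and a bond order of 0.43 for C3-C6. The four bonds within the allyl parts of the ring come next: the analysis yields a bond order of 1.44 for C4-C3 and a bond order of 1.38 for C6-C9, then a bond order of 1.46 for C5-C4 and a bond order of 1.47 for C9-C7. As a share of the whole change, C5-C7 stands at 45% of its change in bond order, and C3-C6 stands at 54% of its change in bond order. The two forming and breaking bonds have made 50% of their change in bond order on average. As to position, the blind forecast that the transition state would be early does not hold: this is a central transition state.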